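What does the drawing itself allow one to say? The step as drawn is `C[C:2]1=[C:7](c2cccc(Cl)c2)[N:8](C)[C:4](=[O:5])[C:9]1=O>>C[C:2](/[C:7](c1cccc(Cl)c1)=[N:8]/C)=[C:9]=O.[C-:4]#[O+:5]`. The reactant is built on a five-membered ring that carries two adjacent carbonyl groups. C4 bears O5 and sits between N8 and C9, while C9 bears the second carbonyl oxygen and is joined to C2. A methyl group stands on N8 and another on C2, and C7, next to N8, carries the chlorophenyl group.

The step drawn here, read from left to right, is a loss of carbon monoxide from a pyrrole-2,3-dione to an imidoylketene.

Which bonds have to change? N8-C4 breaks and C4-C9 breaks, and C4 departs with O5 as carbon monoxide. In the drawn product N8-C7 rises to a double bond, C9-C2 rises to a double bond, C4-O5 rises to a triple bond, and C2-C7 drops to a single bond.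

How hard should that be? The forecaster reasoned that two strong bonds would have to stretch at once. It thought that the adjacent carbonyls would weaken C4-C9 and that carbon monoxide would be an excellent leaving fragment. The forecaster argued that the transition structure would still miss the payback of the new double bonds. It concluded that the barrier would stay beneath plain homolysis. For the balance between the two sides, the forecaster argued that the triple bond of carbon monoxide, the ketene and the conjugated imine would offset the lost amide bond. It expected the electronic balance to stay uphill.

A number needs a convention first. Energies are given in electronic energy at ωB97M-V/def2-TZVP//B3LYP-D3(BJ)/def2-SVP in the gas phase, unless something else is named, and a barrier is counted from the reactant at its lowest located minimum. How high is the saddle point, then? The calculation finds a 47.6 kcal/mol barrier in electronic energy above the reactant at its lowest located minimum at ωB97M-V/def2-TZVP//B3LYP-D3(BJ)/def2-SVP in the gas phase. The blind forecast of 38.0 kcal/mol for the barrier in electronic energy above the reactant at its lowest located minimum at ωB97M-V/def2-TZVP//B3LYP-D3(BJ)/def2-SVP in the gas phase lies 9.6 kcal/mol under the calculated value.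

Is that the only figure one may quote for this saddle point? Counting zero-point energy yields a 44.1 kcal/mol barrier in electronic energy with zero-point energy above the reactant at its lowest located minimum at ωB97M-V/def2-TZVP//B3LYP-D3(BJ)/def2-SVP in the gas phase.

The enthalpy of activation is the difference in enthalpy between the transition state and the reactant, the heat taken up at constant pressure in reaching the saddle point. For this step that quantity is a 44.9 kcal/mol barrier in enthalpy above the reactant at its lowest located minimum at ωB97M-V/def2-TZVP//B3LYP-D3(BJ)/def2-SVP in the gas phase.

Which free energy should one trust? The plain harmonic treatment brings a 42.7 kcal/mol barrier in free energy (harmonic, 1 atm) above the reactant at its lowest located minimum at ωB97M-V/def2-TZVP//B3LYP-D3(BJ)/def2-SVP in the gas phase. And what of the low modes? Their treatment brings a 43.2 kcal/mol barrier in free energy (low modes after Grimme, 1 atm) above the reactant at its lowest located minimum at ωB97M-V/def2-TZVP//B3LYP-D3(BJ)/def2-SVP in the gas phase. The standard state remains to be asked about. Here the computed values are a 42.7 kcal/mol barrier in free energy (harmonic, 1 M) above the reactant at its lowest located minimum at ωB97M-V/def2-TZVP//B3LYP-D3(BJ)/def2-SVP in the gas phase and a 43.2 kcal/mol barrier in free energy (low modes after Grimme, 1 M) above the reactant at its lowest located minimum at ωB97M-V/def2-TZVP//B3LYP-D3(BJ)/def2-SVP in the gas phase.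

Where does the step lead? The path closes with a reaction energy in electronic energy between the minima at the two ends of the path at ωB97M-V/def2-TZVP//B3LYP-D3(BJ)/def2-SVP in the gas phase that comes to 32.2 kcal/mol. The geometry level has a reaction energy in electronic energy between the minima at the two ends of the path at B3LYP-D3(BJ)/def2-SVP in the gas phase that comes to 41.3 kcal/mol. The step also shows a reaction energy in electronic energy between the separate, relaxed molecules of the two sides at ωB97M-V/def2-TZVP//B3LYP-D3(BJ)/def2-SVP in the gas phase that comes to 32.0 kcal/mol. The blind forecast of 10.0 kcal/mol for the reaction energy in electronic energy between the separate, relaxed molecules of the two sides at ωB97M-V/def2-TZVP//B3LYP-D3(BJ)/def2-SVP in the gas phase lies 22.0 kcal/mol under the calculated value.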